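Question: how does `C=C(O)OCNC(N)=O` release formaldehyde and pass its enol carbon from oxygen to nitrogen, and what barrier stands in the way?

Start with the labelled reactant, `C=[C:6](O)[O:4][CH2:7][NH:2]C(N)=O`. C6 is one end of a carbon-carbon double bond, and it carries a hydroxyl group and the ether oxygen O4. O4 is bonded to the methylene carbon C7, and C7 is bonded to N2. N2 bears one hydrogen and the carbonyl carbon of a urea unit, whose other nitrogen is an amino group. The atoms C6, O4, C7 and N2 are therefore a chain in the reactant. The products are `[O:4]=[CH2:7]` and `C=[C:6](O)[NH:2]C(N)=O`. Reading the two sides against each other, N2-C6 forms, C6-O4 breaks and C7-N2 breaks, while C7-O4 rises to a double bond. With the new bond the reacting atoms close a ring of four atoms at the transition state.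

What would one expect from the structures alone? The forecaster reasoned that the lone pair of the urea nitrogen is shared with the neighbouring carbonyl group, so that this nitrogen should be a weak nucleophile. It thought that C6 would attract a nucleophile only weakly, since it is an enol carbon and no true carbonyl carbon. The forecaster judged the four-membered arrangement to be costly, and it expected a demanding climb on these grounds. On the sequence, the forecaster expected the attack of N2 on C6 to come first, with C6-O4 expected to lengthen in response. The cleavage of C7-N2 should come only afterwards, pushed by the lone pair on O4. The forecaster pictured a single transition state, but it expected a path with two recognisable stages. It reasoned that the transition state should lie about midway, since the new bond and the first cleavage would be far along there while the last cleavage would only be starting.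

Now the calculation, followed from the reactant end. Two conventions apply throughout: the level is B3LYP-D3(BJ)/def2-SVP in the gas phase and the energies are given in electronic energy, unless something else is named; a barrier is counted from the minimum at the reactant end of the path, and by bond order is meant the Wiberg bond order in the IAO basis.

Look at the three bonds of the ring near the start of the stretch. 3% into the stretch of the path in which the bonds change, the electronic energy at B3LYP-D3(BJ)/def2-SVP in the gas phase stands at 27.8 kcal/mol above the minimum at the reactant end of the path; N2-C6 is 2.25 Å long (bond order 0.05), C6-O4 is 1.53 Å long (0.88), C7-N2 is 1.43 Å long (1.03).

Next, where is the top? In the calculation the transition state lies at 30% of the stretch of the path in which the bonds change. The path itself has a barrier in electronic energy above the minimum at the reactant end of the path at B3LYP-D3(BJ)/def2-SVP in the gas phase that comes to 62.1 kcal/mol. Single-point energies on the same geometries give a barrier in electronic energy above the minimum at the reactant end of the path at ωB97M-V/def2-TZVP//B3LYP-D3(BJ)/def2-SVP in the gas phase that comes to 64.0 kcal/mol. On the height, the blind forecast of 42.0 kcal/mol for the barrier in electronic energy above the minimum at the reactant end of the path at B3LYP-D3(BJ)/def2-SVP in the gas phase came out 20.1 kcal/mol too low. As to the location of the top, the blind forecast that the transition state would be central holds: judged by how far the bond changes have come, the transition state is central.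

Do the bonds change one after the other? For the new bond and the bond between methylene carbon and nitrogen, along the path C7-N2 lags behind N2-C6. For the two cleavages, along the path C6-O4 changes before C7-N2. The pair at C6 remains: the blind forecast that N2-C6 would change before C6-O4 along the path stays open: the calculation does not settle it. The forecast that the path would run in two stages does not hold: the path runs in one stage.

Finally, look at the same three bonds at the product end, where formaldehyde departs from the new enol urea. 100% into the stretch of the path in which the bonds change, the electronic energy at B3LYP-D3(BJ)/def2-SVP in the gas phase stands at 17.6 kcal/mol above the minimum at the reactant end of the path; N2-C6 is 1.43 Å long (bond order 1.00), C6-O4 is 2.76 Å long (0.00), C7-N2 is 2.39 Å long (0.12).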